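`CC(C)[CH2:9][B:1]1OCCO1.C[C:2](=[O:5])[OH:4]`

Two bonds have to form, B1-O5 and C9-H4, and two have to break, B1-C9 and H4-O4, in this reaction: `CC(C)[CH2:9][B:1]1OCCO1.C[C:2](=[O:5])[OH:4]>>CC(C)[CH3:9].C[C:2]([O:5][B:1]1OCCO1)=[O:4]`.

Which atoms does each partner offer? The boron compound is a boronic ester: B1 stands in a five-membered ring with two oxygen atoms and two carbon atoms, and its one bond outside that ring goes to C9, the methylene carbon of an isobutyl group. The other partner is acetic acid: C2 carries a methyl group, a double bond to O5 and a single bond to O4, and O4 carries H4.

Where does the hydrogen end up? H4-O4 breaks and C9-H4 forms. C9 stays in the isobutyl skeleton and becomes a methyl carbon. The alkane product is isobutane, `CC(C)C`, and it holds no boron.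

And where does the boron end up? B1-C9 breaks and B1-O5 forms. The other product, `C[C:2](=[O:4])[O:5][B:1]1OCCO1`, has the acetate group on B1, and its five-membered ring is intact.

What happens inside the carboxyl group? The oxygen that takes up the boron is O5, the one drawn doubly bonded in the acid, and O4 is the one that gives up its hydrogen. O4-C2 rises to a double bond and C2-O5 drops to a single bond. The two oxygen atoms trade roles.

How are these changes linked? All of them belong to the same step. At the transition state the reacting atoms form a ring of six atoms, running B1, O5, C2, O4, H4, C9 and back to B1. Each of its six links is a bond that changes. The methyl group on C2, the isobutyl carbons beyond C9 and the five-membered ring at B1 carry no bond that changes.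

Each number in a solvent rests on single points at the gas-phase geometries, in electronic energy at B3LYP-D3(BJ)/def2-SVP, and is set against the gas phase; the barrier is counted from the complex of the two partners; up to 0.5 kcal/mol counts as about the same. For this step the calculation finds a barrier of 37.0 kcal/mol in the gas phase. The conductor-like model lowers the barrier by 1.7 kcal/mol in acetonitrile and lowers it by 0.9 kcal/mol in toluene. SMD lowers the barrier by 1.6 kcal/mol in acetonitrile and lowers it by 0.8 kcal/mol in toluene. The conductor-like model and SMD lie within 0.5 kcal/mol of each other in the barrier, for each solvent.

By charge is meant the IAO charge. The named atoms as drawn are the boron B1, the methylene carbon C9, the acid hydrogen H4 and the three carboxyl atoms O4, C2 and O5: B1-O5 and C9-H4 form, B1-C9 and H4-O4 break, O4-C2 rises to a double bond and C2-O5 drops to a single bond. Signs aside, the named atoms bear 0.11 e less charge at the transition state than at the reactant end of the path. Take 100 steps computed alike whose named atoms bear over 0.10 e less charge, signs aside, at the transition state: acetonitrile in the conductor-like model lowers the barrier in 31 of them, leaves it about the same in 35 and raises it in 34; this step is among the 31 with the lower barrier; in SMD acetonitrile lowers this step's barrier.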